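Which bonds have to be made and broken in `CCOC(=O)[C:9]([C:5](C)=[CH2:1])=[N+:2]=[N-:4]>>CCOC(=O)[C:9]1=[C:5](C)[CH2:1][N:4]=[N:2]1`, and what barrier comes with that?

One bond has to be made, C1-N4, and none has to be broken outright. As drawn, from left to right, this step is a 1,5-electrocyclisation of a vinyldiazo compound to a 3H-pyrazole.

Start with the reactant, an open chain. C9 is the diazo carbon: it carries the ethyl ester group, is double-bonded to N2 and is singly bonded to C5. N2 bears the positive formal charge, and N4, the outer end of the diazo unit, bears the negative one. C5 carries a methyl group and is double-bonded to C1, a methylene end with two hydrogens. The two ends of this chain are C1 and N4, and the new bond C1-N4 closes a five-membered ring of C1, C5, C9, N2 and N4. In that ring C1-C5 and C9-N2 drop to single bonds and C5-C9 rises to a double bond. C1 is now a ring methylene bonded to N4, and N2 and N4 carry no formal charge.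

The geometries come from B3LYP-D3(BJ)/def2-SVP; the barriers, electronic energies in the gas phase, count from the reactant at its lowest located minimum. The barrier of this step: 26.7 kcal/mol at B3LYP-D3(BJ)/def2-SVP; 27.1 kcal/mol at ωB97M-V/def2-TZVP; the move, +0.4 kcal/mol. In its class, 65 steps computed alike, the same change comes to +0.7 kcal/mol in the median and to between -0.4 kcal/mol and +1.1 kcal/mol in eight of ten: this step lies inside that span. The class's median move, +0.7 kcal/mol, is smaller than the allowance, so it is the allowance that counts; for a next step of this class computed alike, add the class's median to its barrier at B3LYP-D3(BJ)/def2-SVP and allow 1.1 kcal/mol either way for the barrier at ωB97M-V/def2-TZVP: of the steps counted, eight of ten or more bear that out. With nothing added this step's barrier at B3LYP-D3(BJ)/def2-SVP lies 0.4 kcal/mol from the one at ωB97M-V/def2-TZVP; the class's median brings it to 27.4 kcal/mol, which is 0.3 kcal/mol off: within the allowance. The 65 steps counted include this step.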